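Which bonds have to be made and which broken in `O=[N+]([O-])c1ccc([C:5]2=[CH:7][C@H:9]3[C:2](=O)[O:11][C@@H:6]2[C:3](C(F)(F)F)=[CH:8]3)cc1>>O=[C:2]=[O:11].O=[N+]([O-])c1ccc(-[c:5]2[cH:6][c:3](C(F)(F)F)[cH:8][cH:9][cH:7]2)cc1`? Two have to break, C9-C2 and C6-O11, and no bond has to be made between atoms that start out unbound. The step drawn here, read from left to right, is a retro-Diels-Alder loss of carbon dioxide from the bicyclic adduct of a 2-pyrone and an alkyne.

Now read the reactant atom by atom. Where are the bridgeheads? They are C9 and C6, and each carries one hydrogen. Three bridges of two atoms each run between them. One bridge is the lactone link: C2, which carries the carbonyl oxygen, is bonded to C9, and O11 is bonded to C6. Another is the double bond C7-C5, with C7 on C9 and C5 on C6. The remaining one is the double bond C8-C3, with C8 on C9 and C3 on C6. Trace any ring through both bridgeheads and you count six atoms.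

What do the reacting atoms bear? C5 carries a phenyl ring with a nitro group para to C5. C3 carries the trifluoromethyl group. C7 and C8 carry one hydrogen each. You can see that C6 stands between the two substituted carbons, C5 and C3, whereas C9 has the two hydrogen-bearing carbons, C7 and C8, beside it.

And what comes out? One product is carbon dioxide, `O=[C:2]=[O:11]`, made of C2, its carbonyl oxygen and O11. In it, O11-C2 rises to a double bond. The other product is `O=[N+]([O-])c1ccc(-[c:5]2[cH:7][cH:9][cH:8][c:3](C(F)(F)F)[cH:6]2)cc1`. Its central ring holds the six carbons C5, C6, C3, C8, C9 and C7, which you met as the carbocycle of the reactant and which now form a benzene ring. C9-C8, C9-C7, C3-C6 and C6-C5, all drawn single in the reactant, gain double-bond character. C7-C5 and C8-C3, drawn double in the reactant, end as bonds of that benzene ring. The nitrophenyl ring stays on C5 and the trifluoromethyl group stays on C3, and the two now stand meta to each other, with C6 between them. C6, C7, C8 and C9 each keep their one hydrogen.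

At B3LYP-D3(BJ)/def2-SVP in the gas phase: electronic energies, counted from the minimum at the reactant end of the path; a bond's progress is the share made of its change in Wiberg bond order between the path's two ends. 16.7 kcal/mol is the barrier, -51.8 kcal/mol the reaction energy. The saddle point has C9-C2 at 1.79 Å (bond order 0.60) and C6-O11 at 1.90 Å (bond order 0.47). There the two breaking bonds have come 41% of their way on the mean; in its class, 372 steps computed alike, the median is 39% and eight of ten lie between 36% and 41%: this step lies at the upper edge of that span, within a point of its end. These steps split at their median reaction energy, -53.4 kcal/mol: the more downhill half has its saddle points at a median of 39%, the other half at 39%: within a point of each other: in this class the two halves do not part; this step is of the less downhill half. Its class beside two others computed alike, in the order of their median reaction energies; each gives that median and the median of how far the bonds have come at the saddle points: this step's own class, 372 steps: -53.4 kcal/mol, 39%; 66 steps of the kind a 1,3-dipolar cycloaddition of a nitrile sulfide to a carbonyl group: -23.5 kcal/mol, 32%; 328 steps of the kind a loss of carbon monoxide from a furan-2,3-dione to an alpha-oxoketene: +19.0 kcal/mol, 68%. In 0 of every 100 steps of this step's class the bond that stands in C9-C2's place is further along at the saddle point than the one in C6-O11's, in 83 the other way round; in 17 the two are level or no call can be made; for this step no call can be made. Within 3 points of the median of this step's class: there lie eight of ten or more of its steps, and so much a next step of the class has to allow for. At the more reliable ωB97M-V/def2-TZVP the median reaction energy for the 1,3-dipolar cycloaddition of a nitrile sulfide to a carbonyl group would be about -36 kcal/mol in place of -23.5 kcal/mol.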